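`C1CC1[C:9](C1CC1)=[S+:6][O-:7].FC(F)(F)[C:2]#[C:8]C(F)(F)F`

Two cyclopropyl groups sit on C9 and one trifluoromethyl group sits on each of C2 and C8 in `C1CC1[C:9](C1CC1)=[S+:6][O-:7].FC(F)(F)[C:2]#[C:8]C(F)(F)F>>FC(F)(F)[C:2]1=[C:8](C(F)(F)F)[O:7][S:6][C:9]1(C1CC1)C1CC1`. C9 is doubly bonded to S6, which carries a formal positive charge. S6 is in turn bonded to O7, which carries a formal negative charge.

What must change? The bonds C9-C2 and O7-C8 form, C9-S6 drops to a single bond, and the triple bond C2-C8 becomes a double bond. The ring of the product holds five atoms: C9, C2, C8, O7 and S6. As drawn, from left to right, this step is a 1,3-dipolar cycloaddition of a sulfine (a thiocarbonyl oxide) to an alkyne.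

How high should the barrier be? The forecaster reasoned that the cyclopropyl groups would raise the filled frontier orbital of the sulfine. It reasoned that the trifluoromethyl groups would pull down the empty orbital of the alkyne. A good donor-acceptor match should result. The forecaster expected a twisted approach at C9 to add a cost. The forecaster judged that this cost would offset part of the match.

How much energy should the step release? The forecaster reasoned that two sigma bonds would replace two pi bonds and that the ring would keep a carbon-carbon double bond. It expected a clearly downhill reaction. The forecaster mistook the carbon-sulfur bond, which only drops from double to single, for a new bond; it thought weak carbon-sulfur and oxygen-carbon bonds would temper the release, and that the quaternary C9 would temper it too.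

What does the calculation say of the climb? For all that comes now, the level is ωB97M-V/def2-TZVP//B3LYP-D3(BJ)/def2-SVP in the gas phase and the energies are given in electronic energy, unless something else is named; a barrier is counted from the separated molecules. The saddle point stands at a barrier of 13.0 kcal/mol in electronic energy above the separated molecules at ωB97M-V/def2-TZVP//B3LYP-D3(BJ)/def2-SVP in the gas phase. The blind forecast of 19.0 kcal/mol for the barrier in electronic energy above the separated molecules at ωB97M-V/def2-TZVP//B3LYP-D3(BJ)/def2-SVP in the gas phase lies 6.0 kcal/mol over the calculated value.

What becomes of this figure as the kind of energy changes? Zero-point energy brings a barrier of 13.5 kcal/mol in electronic energy with zero-point energy above the separated molecules at ωB97M-V/def2-TZVP//B3LYP-D3(BJ)/def2-SVP in the gas phase. Enthalpy brings a barrier of 13.2 kcal/mol in enthalpy above the separated molecules at ωB97M-V/def2-TZVP//B3LYP-D3(BJ)/def2-SVP in the gas phase. Next comes free energy, with a barrier of 27.1 kcal/mol in free energy (harmonic, 1 atm) above the separated molecules at ωB97M-V/def2-TZVP//B3LYP-D3(BJ)/def2-SVP in the gas phase. The treatment of low modes gives a barrier of 27.7 kcal/mol in free energy (low modes after Grimme, 1 atm) above the separated molecules at ωB97M-V/def2-TZVP//B3LYP-D3(BJ)/def2-SVP in the gas phase.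

The standard state of a free energy for dissolved molecules is a reference concentration of unit molarity for each species. This reference gives a barrier of 25.2 kcal/mol in free energy (harmonic, 1 M) above the separated molecules at ωB97M-V/def2-TZVP//B3LYP-D3(BJ)/def2-SVP in the gas phase. With the low modes treated as well, the calculation has a barrier of 25.8 kcal/mol in free energy (low modes after Grimme, 1 M) above the separated molecules at ωB97M-V/def2-TZVP//B3LYP-D3(BJ)/def2-SVP in the gas phase.

What do other levels make of the same structures? With the saddle point and the minima on both sides kept as optimised at B3LYP-D3(BJ)/def2-SVP, the barrier in electronic energy above the separated molecules in the gas phase comes to 3.2 kcal/mol at B3LYP-D3(BJ)/def2-SVP, 13.5 kcal/mol at B3LYP/6-31G(d), 5.7 kcal/mol at M06-2X/6-31G(d), 3.2 kcal/mol at PBE0-D3(BJ)/def2-SVP and 13.0 kcal/mol at ωB97M-V/def2-TZVP. Pair by pair, in electronic energy in the gas phase, the change from B3LYP-D3(BJ)/def2-SVP to B3LYP/6-31G(d)//B3LYP-D3(BJ)/def2-SVP raises the barrier, counted from the separated molecules, by 10.2 kcal/mol. Next, in electronic energy in the gas phase, the change from B3LYP-D3(BJ)/def2-SVP to M06-2X/6-31G(d)//B3LYP-D3(BJ)/def2-SVP raises the barrier, counted from the separated molecules, by 2.5 kcal/mol. Finally, in electronic energy in the gas phase, the change from B3LYP-D3(BJ)/def2-SVP to PBE0-D3(BJ)/def2-SVP//B3LYP-D3(BJ)/def2-SVP moves the barrier, counted from the separated molecules, by 0.0 kcal/mol, which counts as about the same.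

Where does the step lead? The path has a -47.9 kcal/mol reaction energy in electronic energy between the minima at the two ends of the path at ωB97M-V/def2-TZVP//B3LYP-D3(BJ)/def2-SVP in the gas phase. The geometry's own level has a -53.5 kcal/mol reaction energy in electronic energy between the minima at the two ends of the path at B3LYP-D3(BJ)/def2-SVP in the gas phase. The relaxed molecules show a -54.9 kcal/mol reaction energy in electronic energy between the separate, relaxed molecules of the two sides at ωB97M-V/def2-TZVP//B3LYP-D3(BJ)/def2-SVP in the gas phase. As to the energy of the whole step, the blind forecast of -35.0 kcal/mol for the reaction energy in electronic energy between the separate, relaxed molecules of the two sides at ωB97M-V/def2-TZVP//B3LYP-D3(BJ)/def2-SVP in the gas phase lies 19.9 kcal/mol over the calculated value.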